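Begin with me at the reactant end of the path, with every bond still as drawn. Here is the whole reaction, read from left to right, with labels on the reacting atoms: `O=[N+]([O-])c1cccc(/[CH:5]=[CH:9]/[O:8][CH2:2][C:7]#[CH:6])c1>>O=[N+]([O-])c1cccc([C@H:5]([CH:6]=[C:7]=[CH2:2])[CH:9]=[O:8])c1`. The step drawn here, read from left to right, is a propargyl Claisen-type [3,3]-sigmatropic rearrangement to an allene.

Read the left side with me. You have a benzene ring carrying a nitro group, and on that ring, at C5, a chain. C5 is double-bonded to C9, C9 is singly bonded to O8, O8 is singly bonded to the methylene carbon C2, C2 is singly bonded to C7, and C7 is triple-bonded to the terminal carbon C6.

Now read the right side. C5 still holds the benzene ring, but it also holds C6 and is now singly bonded to C9. C9 now carries a double bond to O8, and you have an aldehyde group there. C6, C7 and C2 stand in a row, joined by two double bonds.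

Compare the two sides and name what changes. C5-C6 forms, a new bond between the two ends of the chain. O8-C2 breaks. C9-O8 rises to a double bond, C2-C7 rises to a double bond, and C5-C9 drops to a single bond. C7-C6, triple on the left, is double on the right. At the transition state the reacting atoms form a ring of six atoms: C5, C9, O8, C2, C7 and C6.

Now the conventions. Barriers are counted from the minimum at the reactant end of the path; unless something else is named they are given in electronic energy, in the gas phase, at B3LYP-D3(BJ)/def2-SVP. As for the bonds, the charges are IAO charges and the bond orders are of Wiberg's kind, in the IAO basis.

What do C5-C6 and O8-C2 look like partway along? At 26% of the stretch of the path in which the bonds change the electronic energy at B3LYP-D3(BJ)/def2-SVP in the gas phase is 24.8 kcal/mol above the minimum at the reactant end of the path, with C5-C6 at 2.35 Å (bond order 0.18), O8-C2 at 1.70 Å (0.66).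

Where does the transition state lie? The transition state comes at 38% of the stretch of the path in which the bonds change. Judged by how far the bond changes have come, the transition state is early.

And how high does it stand? The calculation gives a barrier in electronic energy above the minimum at the reactant end of the path at B3LYP-D3(BJ)/def2-SVP in the gas phase that comes to 26.9 kcal/mol. Beside that stands a barrier in electronic energy above the minimum at the reactant end of the path at ωB97M-V/def2-TZVP//B3LYP-D3(BJ)/def2-SVP in the gas phase that comes to 31.1 kcal/mol. The path has a single stage.

Go on along the path and look at C5-C6 and O8-C2 once more: at 76% of the stretch of the path in which the bonds change the electronic energy at B3LYP-D3(BJ)/def2-SVP in the gas phase is 8.4 kcal/mol above the minimum at the reactant end of the path, with C5-C6 at 1.77 Å (bond order 0.79), O8-C2 at 2.23 Å (0.09). The point at 76% of that stretch is not the path's end: its energy stands 27.7 kcal/mol above the minimum at the product end of the path. The whole step has a reaction energy of -19.3 kcal/mol in electronic energy between the minima at the two ends of the path at B3LYP-D3(BJ)/def2-SVP in the gas phase.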